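Two bonds have to be made in `COC(=O)[CH:9]=[N+:7]=[N-:5].COC(=O)[C:6]#[C:2]C(F)(F)F>>COC(=O)[C@H:9]1[N:7]=[N:5][C:2](C(F)(F)F)=[C:6]1C(=O)OC`: C9-C6 and N5-C2. No bond is drawn as broken outright. C9 carries an ester group and N5 is the terminal nitrogen of the diazo unit, while on the alkyne C6 carries the other ester group and C2 the trifluoromethyl group. Read from left to right, C9-N7 drops to a single bond, and C6-C2 is drawn triple on the left and double on the right. As drawn, from left to right, this step is a 1,3-dipolar cycloaddition of a diazo compound to an alkyne.

Which atoms take part in the saddle point? The reacting atoms C9, N7, N5, C2 and C6 form a ring of five atoms there.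

On which structures do the energies rest? The saddle point and the minima on both sides were optimised at B3LYP-D3(BJ)/def2-SVP, and every other level in this account is a single point on those structures. Here the level is B3LYP-D3(BJ)/def2-SVP in the gas phase, energies are told in electronic energy and a barrier is measured from the separated molecules, save where something else is named.

How high is the barrier at the level of the geometry, and what separates the two sides? The calculation gives a 6.9 kcal/mol barrier in electronic energy above the separated molecules at B3LYP-D3(BJ)/def2-SVP in the gas phase. For the two sides it yields a -50.8 kcal/mol reaction energy in electronic energy between the separate, relaxed molecules of the two sides at B3LYP-D3(BJ)/def2-SVP in the gas phase.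

Does the number stay put when the level changes and the structures do not? The first single point brings PBE0-D3(BJ)/def2-TZVP into play, and its result for the step is a 9.8 kcal/mol barrier in electronic energy above the separated molecules at PBE0-D3(BJ)/def2-TZVP//B3LYP-D3(BJ)/def2-SVP in the gas phase. The two sides of the reaction come out with a -54.1 kcal/mol reaction energy in electronic energy between the separate, relaxed molecules of the two sides at PBE0-D3(BJ)/def2-TZVP//B3LYP-D3(BJ)/def2-SVP in the gas phase. In electronic energy in the gas phase, the change from B3LYP-D3(BJ)/def2-SVP to PBE0-D3(BJ)/def2-TZVP//B3LYP-D3(BJ)/def2-SVP raises the barrier, counted from the separated molecules, by 2.9 kcal/mol.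

What, then, does the remaining level say about this same saddle point? The single point at ωB97M-V/def2-TZVP puts the step at an 11.1 kcal/mol barrier in electronic energy above the separated molecules at ωB97M-V/def2-TZVP//B3LYP-D3(BJ)/def2-SVP in the gas phase. Between the two sides stands a -53.7 kcal/mol reaction energy in electronic energy between the separate, relaxed molecules of the two sides at ωB97M-V/def2-TZVP//B3LYP-D3(BJ)/def2-SVP in the gas phase. In electronic energy in the gas phase, the change from B3LYP-D3(BJ)/def2-SVP to ωB97M-V/def2-TZVP//B3LYP-D3(BJ)/def2-SVP raises the barrier, counted from the separated molecules, by 4.2 kcal/mol.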